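`C/[N+:2]([CH2-:4])=[CH:3]/C.C[CH:1]=[CH2:7]`

Start with what hangs on the reacting atoms. The dipole `[CH2-:4]/[N+:2](C)=[CH:3]\C` is the same in all four reactions. Its nitrogen, N2, carries a methyl group and a formal plus charge. One neighbour, C4, is a plain methylene with the formal minus charge on it. The other neighbour, C3, is double-bonded to N2 and carries a methyl group and one hydrogen. The alkene partner has a terminal methylene, C7, and a substituted end, C1, which carries one hydrogen and the group that varies. The partner in the methyl member is propene, `C=CC`, and the whole reaction for this member is drawn as `C/[N+:2]([CH2-:4])=[CH:3]/C.C[CH:1]=[CH2:7]>>C[N:2]1[CH2:4][C@@H:1](C)[CH2:7][C@H:3]1C`.

Before any number, count what the reaction has to do. Two bonds form: C3-C7 and C4-C1. The dipole's methylene end, C4, goes to the substituted end of the alkene, and C3 goes to the terminal methylene. C3-N2 drops to a single bond and C7-C1 drops to a single bond. The five atoms C1, C7, C3, N2 and C4 end up in one saturated ring, drawn for this member as `C[C@H:1]1[CH2:7][C@@H:3](C)[N:2](C)[CH2:4]1`. In that ring C4 and C7 are methylenes, and N2 and C3 each keep their methyl group. The group from the alkene sits on C1, between C4 and C7. The ring therefore has two substituted carbons, C1 and C3, with C7 lying between them. At the transition state the reacting atoms form a ring of five atoms in every member.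

The same bonds change each time, and the group on C1 is all that differs. In `[CH2:7]=[CH:1]CC#N` it is the cyanomethyl group: a methylene is attached to C1, and the cyano group stands on that methylene, one carbon away from the alkene. In `[CH2:7]=[CH:1]OC` it is the methoxy group, with oxygen attached straight to C1. In `[CH2:7]=[CH:1][Se]C` it is the methylseleno group, with selenium attached straight to C1. As drawn, the four fall into two pairs. The methyl member and the cyanomethyl member put a carbon on C1. The methoxy member and the methylseleno member put a heteroatom there, and oxygen and selenium share a column of the periodic table.

What should these groups do to the barrier? The forecaster reasoned that the dipole would be nucleophilic at C4. It argued that the barrier would respond mostly to how easily the alkene would take up electron density. It expected that the cyanomethyl group would withdraw electrons through its methylene and give the lowest barrier. The forecaster expected that selenium would take up density from the forming bond and put the methylseleno member next. The methyl group should be a mild donor with nothing to accept, and it should come after that. The methoxy group should be the strongest donor in the set, and the forecaster expected that it would give the highest barrier.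

Now the energies. Unless something else is named, an energy here is an electronic energy at ωB97M-V/def2-TZVP on geometries from B3LYP-D3(BJ)/def2-SVP in the gas phase and a barrier is counted from the separated molecules. Each member's transition state is the exo one; the endo paths are not compared here. The blind forecast that the barriers would rise in the order the cyanomethyl member, the methylseleno member, the methyl member and the methoxy member holds: in rising order of the barrier in electronic energy above the separated molecules at ωB97M-V/def2-TZVP//B3LYP-D3(BJ)/def2-SVP in the gas phase: the cyanomethyl member, -0.7 kcal/mol; the methylseleno member, 0.6 kcal/mol; the methyl member, 2.5 kcal/mol; the methoxy member, 4.7 kcal/mol. Across the four members the barrier covers a range of 5.4 kcal/mol between the lowest and the highest value of the barrier in electronic energy above the separated molecules at ωB97M-V/def2-TZVP//B3LYP-D3(BJ)/def2-SVP in the gas phase in the series. The method used for the geometries gives its own barriers, with a range of 5.7 kcal/mol between the lowest and the highest value of the barrier in electronic energy above the separated molecules at B3LYP-D3(BJ)/def2-SVP in the gas phase in the series.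

A barrier on its own says how high the step is and nothing about what comes with it. Two things are worth checking, one at a time: the energy of the whole reaction, and the look of the transition state.

The reaction energies come next. In rising order of the reaction energy in electronic energy between the separate, relaxed molecules of the two sides at ωB97M-V/def2-TZVP//B3LYP-D3(BJ)/def2-SVP in the gas phase: the cyanomethyl member, -73.8 kcal/mol; the methylseleno member, -71.5 kcal/mol, and the methyl member, -71.3 kcal/mol, about the same; the methoxy member, -67.7 kcal/mol. Does the reaction energy go along with the barrier here? Among the four members, in every pair that differs in both, the lower barrier in electronic energy above the separated molecules at ωB97M-V/def2-TZVP//B3LYP-D3(BJ)/def2-SVP in the gas phase goes with the lower reaction energy between the separate, relaxed molecules of the two sides; in one further pair the barrier differs though the reaction energy does not.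

Now the transition states themselves. By bond order is meant the Wiberg bond order in the IAO basis, by charge the IAO charge, at B3LYP-D3(BJ)/def2-SVP. The varied group stands on C1, and that atom is the one to look at. In rising order of the charge on C1 at the transition state: the methylseleno member, -0.31 e; the cyanomethyl member, -0.16 e, and the methyl member, -0.15 e, about the same; the methoxy member, 0.02 e. Does the charge on C1 at the transition state go along with the barrier? Among the four members, in four of the five pairs that differ in both, the lower barrier in electronic energy above the separated molecules at ωB97M-V/def2-TZVP//B3LYP-D3(BJ)/def2-SVP in the gas phase goes with the more negative charge on C1 at the transition state, in the other one with the more positive; in one further pair the barrier differs though that charge does not.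

The other alkene carbon, C7, comes next. In rising order of the charge on C7 at the transition state: the methoxy member, -0.36 e; the cyanomethyl member, -0.33 e, and the methyl member, -0.33 e, and the methylseleno member, -0.32 e, about the same. On the dipole, the two carbons that take the new bonds are C3 and C4. The methyl member has a charge of -0.12 e on C3 at the transition state of the methyl member and a charge of -0.32 e on C4. The methoxy member has a charge of -0.09 e on C3 at the transition state of the methoxy member and a charge of -0.35 e on C4. The cyanomethyl member has a charge of -0.11 e on C3 at the transition state of the cyanomethyl member and a charge of -0.32 e on C4. The methylseleno member has a charge of -0.11 e on C3 at the transition state of the methylseleno member and a charge of -0.33 e on C4.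

How far have the new bonds come by the transition state? The transition state is early in all four members. The two forming bonds have made 23% of their change in bond order on average at the transition state of the cyanomethyl member, and the two forming bonds have made 24% of their change in bond order on average at the transition state of the methylseleno member. The two forming bonds have made 25% of their change in bond order on average at the transition state of the methyl member, and the two forming bonds have made 27% of their change in bond order on average at the transition state of the methoxy member.

How evenly do the two new bonds share the work? The calculation gives a synchronicity of 1.00 at the transition state of the methyl member and a synchronicity of 1.00 at the transition state of the cyanomethyl member. Beside them stand a synchronicity of 0.96 at the transition state of the methoxy member and a synchronicity of 0.95 at the transition state of the methylseleno member. C3-C7 and C4-C1 are about equally far along at the transition state of the methoxy member, and C3-C7 and C4-C1 are about equally far along at the transition state of the methylseleno member.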